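`C[N-:3][N+:2]#[C:6]C(F)(F)F.CO[C:9](C)=[CH2:7]`

Today's question: which bonds between C6, C7, N3 and C9 have to be made, and which have to be broken, in `C[N-:3][N+:2]#[C:6]C(F)(F)F.CO[C:9](C)=[CH2:7]>>CO[C@:9]1(C)[N:3](C)[N:2]=[C:6](C(F)(F)F)[CH2:7]1`? As drawn, from left to right, this step is a 1,3-dipolar cycloaddition of a nitrile imine to an alkene.

What do you have on the left? The molecule with the fluorines is the nitrile imine. Its chain runs from N3, which carries a methyl group and a formal negative charge, through N2, which carries a formal positive charge, to C6, which is triply bonded to N2 and bears the trifluoromethyl group. Its partner is the alkene: C7 is a methylene end, double-bonded to C9, and C9 bears a methoxy group and a methyl group.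

What do you have on the right? One molecule, built around a five-membered ring. Which bonds are new? C6-C7 forms, joining the methylene end to the carbon with the trifluoromethyl group. N3-C9 forms, joining the methylated nitrogen to the carbon with the methoxy group. And what is lost? Nothing breaks outright, but C7-C9 drops to a single bond, and C6-N2, triple on the left, stands as a double bond on the right. The formal charges on N3 and N2 are gone from the product. C9 is a stereocentre there, drawn with one configuration.

Each reaction energy is the difference between the separate, relaxed molecules of the two sides: what the product side has, less what the reactant side has; the class is one in which two molecules become one; energies, geometries and harmonic frequencies alike come from B3LYP-D3(BJ)/def2-SVP, gas phase; 298.15 K, every species an ideal gas at 1 atm. For this step the calculation gives a reaction energy of -70.1 kcal/mol in electronic energy and of -49.7 kcal/mol in free energy: its correction is +20.4 kcal/mol. Two molecules end as one, so free motion has turned into vibration: the entropy term alone comes to +17.3 kcal/mol; the rest of the correction, +3.1 kcal/mol, is zero-point energy and thermal enthalpy. Over 22,021 computed steps of every class in which two molecules become one (up to 28 non-hydrogen atoms), the corrections have their median at +18.1 kcal/mol; +16.1 kcal/mol to +19.7 kcal/mol holds four in five; where no class is known, add 18.1 kcal/mol to the electronic reaction energy and keep a margin of 2.0 kcal/mol. That margin comes from the classes counted, most of them cycloadditions, and does not hold for every class: many steps that join two molecules add only about 15 kcal/mol. In this class by itself 324 steps are counted: a median correction of +19.0 kcal/mol, with four in five from +18.1 kcal/mol to +20.4 kcal/mol; the step told here stands at the upper end of that range. To estimate the reaction energy in free energy of a further step of this class, add 19.0 kcal/mol to its electronic reaction energy and allow 1.4 kcal/mol, that range's farthest reach from its median; the two margins come from how far the corrections scatter; the error of the level itself is in neither. On this step the coarser rule gives -52.0 kcal/mol against -49.7 kcal/mol computed: 2.3 kcal/mol apart, outside the coarser rule's margin of 2.0 kcal/mol. The class's rule, worked likewise: -70.1 kcal/mol plus 19.0 kcal/mol gives -51.1 kcal/mol, 1.4 kcal/mol from the computed -49.7 kcal/mol, inside the class's margin of 1.4 kcal/mol; here the class's rule comes nearer.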